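Start with the drawing in front of you: `c1csc([C:9]#[N+:6][O-:3])c1.C/[CH:5]=[CH:2]/CO>>C[C@H:5]1[O:3][N:6]=[C:9](c2cccs2)[C@@H:2]1CO`. What sits on the reacting atoms? On the left, C9 carries a thiophene ring and is triply bonded to N6, and N6 carries O3. N6 has a formal plus charge and O3 a formal minus charge. In the alkene, C5 bears a methyl group and C2 bears a hydroxymethyl group. Which bonds must change? Two bonds form, C9-C2 and O3-C5, while C2-C5 drops to a single bond and C9-N6 drops to a double bond. At the transition state the reacting atoms form a ring of five atoms.

As drawn, from left to right, this step is a 1,3-dipolar cycloaddition of a nitrile oxide to an alkene.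

Now you can ask the questions that matter for this lecture. How high is the barrier of this step? Is "the barrier" one number or several? And when you change the kind of energy you quote, which way does the number go, and how far? You need a convention to begin with. Unless the sentence names something else, read every energy as electronic energy at ωB97M-V/def2-TZVP on geometries from B3LYP-D3(BJ)/def2-SVP in the gas phase and every barrier as measured from the separated molecules.

Your starting point for this saddle point is a barrier of 12.7 kcal/mol at ωB97M-V/def2-TZVP//B3LYP-D3(BJ)/def2-SVP in the gas phase, in electronic energy, above the separated molecules. What happens once vibrations enter through the zero-point energy? You now read a barrier of 13.4 kcal/mol at ωB97M-V/def2-TZVP//B3LYP-D3(BJ)/def2-SVP in the gas phase, in electronic energy with zero-point energy, above the separated molecules. Take the next kind of energy along the ladder, and you have a barrier of 13.1 kcal/mol at ωB97M-V/def2-TZVP//B3LYP-D3(BJ)/def2-SVP in the gas phase, in enthalpy, above the separated molecules. And free energy? The calculation returns a barrier of 24.9 kcal/mol at ωB97M-V/def2-TZVP//B3LYP-D3(BJ)/def2-SVP in the gas phase, in free energy (harmonic, 1 atm), above the separated molecules.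

There is one more choice to make, and it concerns the soft vibrations. In the treatment of low modes after Grimme, each vibration's entropy lies between that of a harmonic oscillator and that of a free rotor, the softer the vibration, the closer to the rotor, while zero-point energy and enthalpy stay harmonic. With that treatment you get a barrier of 26.3 kcal/mol at ωB97M-V/def2-TZVP//B3LYP-D3(BJ)/def2-SVP in the gas phase, in free energy (low modes after Grimme, 1 atm), above the separated molecules.

The standard state is the last switch you can turn. The harmonic treatment then gives a barrier of 23.0 kcal/mol at ωB97M-V/def2-TZVP//B3LYP-D3(BJ)/def2-SVP in the gas phase, in free energy (harmonic, 1 M), above the separated molecules. The treatment after Grimme gives a barrier of 24.4 kcal/mol at ωB97M-V/def2-TZVP//B3LYP-D3(BJ)/def2-SVP in the gas phase, in free energy (low modes after Grimme, 1 M), above the separated molecules.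

Where does the step lead? The calculation arrives at a reaction energy of -46.7 kcal/mol at ωB97M-V/def2-TZVP//B3LYP-D3(BJ)/def2-SVP in the gas phase, in electronic energy, between the minima at the two ends of the path. It also gives a reaction energy of -38.0 kcal/mol at B3LYP-D3(BJ)/def2-SVP in the gas phase, in electronic energy, between the minima at the two ends of the path.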